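`CC(=O)/[CH:3]=[N+:4](/C)[O-:9].CCO[C:7]#[CH:8]>>CCO[C:7]1=[CH:8][O:9][N:4](C)[C@@H:3]1C(C)=O`

`C=C/[CH:3]=[N+:4](/C)[O-:9].CCO[C:7]#[CH:8]>>C=C[C@H:3]1[N:4](C)[O:9][CH:8]=[C:7]1OCC`

One class holds both reactions shown: taken from left to right as drawn, either one is a 1,3-dipolar cycloaddition of a nitrone to an alkyne.

One group separates the two: the acetyl member has an acetyl group on C3 of the nitrone, and the vinyl member has a vinyl group there. On the left-hand side of each reaction stand two separate molecules. One is the nitrone, in which C3 is double-bonded to N4, N4 carries a methyl group and O9, and the formal charges are plus on N4 and minus on O9. The other is ethoxyacetylene, common to both members, with the ethoxy group on C7 and a hydrogen on the terminal C8. On the right-hand side of each reaction stands one molecule, a five-membered ring of C3, N4, O9, C8 and C7. Two bonds are new there: C3-C7 forms and O9-C8 forms. C3-N4 drops to a single bond, C7-C8 drops to a double bond, and the formal charges on N4 and O9 are gone. The changed group stands directly on C3, an atom whose bonds change, on both sides: on the left on the carbon of the carbon-nitrogen double bond, on the right on a ring carbon bonded to C7 and N4.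

Gas phase and electronic energy are common to the four reaction energies; a reaction energy is, for both members, the difference between the separate, relaxed molecules of the two sides, left-hand side subtracted from right-hand side; at neither level is a structure relaxed again: reactants and products stand as optimised at B3LYP-D3(BJ)/def2-SVP; lower means further towards the negative; at 1.0 kcal/mol or less apart, two reaction energies are too close to call.

For the reaction energy at B3LYP/def2-SVP the calculation returns -42.5 kcal/mol for the acetyl member and -39.4 kcal/mol for the vinyl member: the acetyl member is lower in reaction energy by 3.1 kcal/mol.

At B3LYP-D3(BJ)/def2-SVP the acetyl member shows a reaction energy of -49.4 kcal/mol, the vinyl member one of -45.7 kcal/mol; the two differ by 3.7 kcal/mol, with the acetyl member the lower.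

The vinyl member's reaction energy less the acetyl member's equals the energy of an exchange on paper, in which the vinyl member's reaction runs forwards and the acetyl member's backwards.

The acetyl member's reaction energy shifts by -6.9 kcal/mol between B3LYP/def2-SVP and B3LYP-D3(BJ)/def2-SVP; the vinyl member's shifts by -6.3 kcal/mol; the difference was +3.1 kcal/mol and becomes +3.7 kcal/mol: a change of 0.6 kcal/mol.

Within the class (482 counted pairs from 461 reactions), a pair's difference changes by a median of 0.6 kcal/mol, against 6.6 kcal/mol for a reaction energy alone, both as sizes; in eight pairs out of ten the change is 1.2 kcal/mol or less; of 345 pairs with a lower member at B3LYP/def2-SVP, that member is still the lower at B3LYP-D3(BJ)/def2-SVP in 291, the other one in 1, and the call is too close in 53; the pairs counted for the class include this pair.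

Given a further pair from this class, the difference at B3LYP/def2-SVP is kept as the estimate at B3LYP-D3(BJ)/def2-SVP, with 1.2 kcal/mol either way covering eight cases out of ten; in 291 of the 345 ranked pairs the lower member stays the same; one reaction energy alone shifts by 6.6 kcal/mol in the median, at least double the 0.6 kcal/mol of a difference; agreement between the two settings is counted; the accuracy of either level is a separate matter.

Carried over unchanged, this pair's difference would be off by 0.6 kcal/mol, within the 1.2 kcal/mol allowed; the ranking is the same both times: the acetyl member lies lower at B3LYP/def2-SVP and at B3LYP-D3(BJ)/def2-SVP.

How often such an estimate holds was counted on some computed cases of the class; for further cases it may hold less often.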